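Take the reaction as drawn and start with the groups on the reacting atoms: `Cl[C:3]#[N+:7][O-:2].O=C/[CH:9]=[CH:5]/c1ccco1>>O=C[C@H:9]1[O:2][N:7]=[C:3](Cl)[C@@H:5]1c1ccco1`. On the left stand two molecules. One of them, `Cl[C:3]#[N+:7][O-:2]`, is a chain of C3, N7 and O2, with a triple bond between C3 and N7, a formal positive charge on N7 and a formal negative charge on O2. What does this chain carry? It carries a chlorine atom on C3, and N7 and O2 bear no substituent at all. The other molecule, `O=C/[CH:9]=[CH:5]/c1ccco1`, has a carbon-carbon double bond between C5 and C9, and each of those two carbons bears one hydrogen and one group. C9 bears the aldehyde group, so a carbonyl carbon stands right next to C9. C5 bears a furan ring, joined through the ring carbon beside the ring oxygen. As drawn, the aldehyde group and the furan ring stand trans across C5-C9.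

The step drawn here, read from left to right, is a 1,3-dipolar cycloaddition of a nitrile oxide to an alkene.

So which bonds change, and between which atoms? Two bonds form. C3-C5 is a new bond, joining the carbon that bears the chlorine to the carbon that bears the furan ring. O2-C9 is a new bond, joining the oxygen to the carbon that bears the aldehyde group. C3-N7 drops to a double bond, and C5-C9 drops to a single bond. O2-N7 is drawn single on both sides. The product is `O=C[C@H:9]1[O:2][N:7]=[C:3](Cl)[C@@H:5]1c1ccco1`, and it shows no formal charges on N7 or O2. What ring do you get? A five-membered ring, running C3, N7, O2, C9, C5 and back to C3. And where do the groups end up? The chlorine stays on C3, which now carries the carbon-nitrogen double bond. The aldehyde group stays on C9, beside the ring oxygen, and the furan ring stays on C5, beside C3. C5 and C9 each keep one hydrogen, and both are drawn as stereocentres. At the saddle point between these two ends the aldehyde's carbonyl group is s-cis to the reacting C5-C9 double bond, and there the reacting atoms form a ring of five atoms.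

How far a bond has come means the share that it has made of its change in Wiberg bond order between the path's two ends; energies are electronic, at B3LYP-D3(BJ)/def2-SVP, in the gas phase, counted from the complex of the two partners. 9.9 kcal/mol up to the saddle point, -35.5 kcal/mol from end to end of the path. At the saddle point C3-C5 measures 2.18 Å (bond order 0.30) and O2-C9 measures 2.37 Å (bond order 0.19). At the saddle point the two forming bonds have come 26% of their way on the mean; its class, 1,461 steps computed alike, has a median of 26%, with eight of ten from 21% to 31%: this step lies inside that span. These steps split at their median reaction energy, -34.6 kcal/mol: the more downhill half has its saddle points at a median of 24%, the other half at 29%: in this class the bonds have come less far at the saddle points of the more downhill steps; this step is of the more downhill half. Taken class by class, 87 classes computed alike: the classes' saddle points lie at a median of 27% in the third with the most downhill median reaction energies (-107.9 kcal/mol to -31.5 kcal/mol), 39% in the middle third, 51% in the third at the uphill end (-9.5 kcal/mol to +39.7 kcal/mol); this step's class, at -34.6 kcal/mol, belongs to the first third; for related steps textbooks know this direction, the more downhill the earlier the saddle point, as the Hammond postulate. In this step's class the bonds have come within 5 points of the class's median in eight of ten or more of the steps: so much to allow for on a next step of the class; less far the more downhill that next step is. For steps much like this one the more reliable ωB97M-V/def2-TZVP puts the reaction energy about 13 kcal/mol lower than B3LYP-D3(BJ)/def2-SVP does, which would make it about -48 kcal/mol for this step. At ωB97M-V/def2-TZVP the median reaction energy for this step's class would be about -45 kcal/mol in place of -34.6 kcal/mol.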